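`n1c(co[c:3]1[NH:5][C:6]([C:7]1=[N:1]NC[C@H]1c1ccccc1)=[O:2])-c1ccc(cc1)C`

Every bond and the stereocentre of the pyrazoline ring stay the same on both sides of this step. An oxazole ring bearing a methylphenyl group carries the amide nitrogen N5 on C3, and carbonyl carbon C6 links N5 to C7 of a five-membered ring that holds the imine link C7-N1 and a phenyl group: `n1c(co[c:3]1[NH:5][C:6]([C:7]1=[N:1]NC[C@H]1c1ccccc1)=[O:2])-c1ccc(cc1)C`

Both energies and geometries rest on OrbMol v2 (a neural network potential). The moving part is the bond C6-N5, with the carbonyl on one end and the oxazole-bearing nitrogen on the other. The motion is a turn about the bond from carbon to nitrogen of an N-aryl amide.

Given the drawing, the kind of step and a note on the starting form, and no number, the forecaster saw that turning about the axis broke the amide resonance, and read the start as the less favoured cis-type amide, with the oxazole ring pushed toward the pyrazoline ring, and the end as the usual trans-type secondary amide. The step was therefore taken to run downhill, helped by a weak five-membered contact from H5 to the imine nitrogen N1 and by relief of the crowding between the two ring systems. The drop was held in check, in the forecaster's view, by the repulsion O2 then met from the lone pairs of the oxazole ring atoms. For the barrier, the forecaster began from the cost of turning an ordinary secondary amide in the gas phase and trimmed it, as the electron-poor oxazole competed for the N5 lone pair and the imine on C7 also conjugated with the carbonyl, which weakened the partial double bond. Counting that cost from the end form left a smaller climb from the higher-lying start. At the transition state, N5 was pictured as pyramidalising and giving up its donation into C6 while keeping some donation into the oxazole ring, which pointed to a stretched axis.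

The calculation follows the atoms on N5 first. At the outset H5 stands on the side of O2, and at the finish C3 does. The dihedral angle O2-C6-N5-H5 is about 10° at the outset, 69° at the top and about 180° at the finish. At the top the dihedral angle O2-C6-N5-C3 comes to -64°; it is about -170° at the outset and about 0° at the finish. At the top H5 and C3 straddle the carbonyl plane and lean toward O2. A turn about C3-N5 comes with the motion. The bonds around the carbonyl come next. At the top C6-N5 is 1.45 Å; it is 1.38 Å at the outset and 1.38 Å at the finish. The guess of 1.43 Å for the axis at the transition state proved 0.02 Å too short. At the top the angle sum at N5 comes to about 345°; it is 360° at the outset and 360° at the finish. At the outset C6-O2 is 1.21 Å, at the top 1.20 Å, at the finish 1.21 Å. C6-C7 runs from 1.48 Å through 1.46 Å at the top to 1.49 Å. The imine nitrogen then enters the account. The contact H5···N1 moves from 3.9 Å at the outset to 3.4 Å at the top and to 2.3 Å at the finish.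

The scale is gas-phase electronic energy, from the starting minimum, unless noted. The path crosses a 9.9 kcal/mol barrier in electronic energy. The barrier belongs to one initial conformer. The thermal correction yields a barrier of 9.7 kcal/mol in free energy (298 K, one atmosphere, Grimme's treatment of low modes). The forecast of 11.0 kcal/mol for the barrier in electronic energy turned out 1.1 kcal/mol too high. OrbMol v2 was trained to match ωB97M-V with def2-TZVPD. The finish sits behind a return barrier of 14.4 kcal/mol in electronic energy. The step ends 4.5 kcal/mol below its start in electronic energy. In free energy at 298 K, end minus start is -3.7 kcal/mol. For end minus start in electronic energy the forecast came to -5.5 kcal/mol, 1.0 kcal/mol too low. One further route remains to be named. Just one of the two ways over the top was computed.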